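`F/[CH:2]=[CH:1]/[CH:5]=[CH2:7].COC(=O)[CH:6]=[CH2:9]`

At the saddle point the reacting atoms C2, C1, C5, C7, C6 and C9 form a ring of six atoms, and every bond that changes lies in that ring. The diene `F/[CH:2]=[CH:1]/[CH:5]=[CH2:7]` carries a fluorine atom on C2 and ends in the methylene carbon C7. The alkene `COC(=O)[CH:6]=[CH2:9]` carries the methyl ester group on C6 and ends in the methylene carbon C9. The product `COC(=O)[C@H:6]1[CH2:7][CH:5]=[CH:1][C@H:2](F)[CH2:9]1` joins the two molecules at both ends. C7-C6 forms and C2-C9 forms. Inside the diene, C7-C5 drops to a single bond and C1-C2 drops to a single bond, while C5-C1 rises to a double bond. In the alkene, C6-C9 drops to a single bond. The drawn product is a cyclohexene in which the fluorine atom and the ester group stand on two ring carbons that are separated by the methylene carbon C9. The diene enters in its s-cis form, and the saddle point located is the exo one.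

The saddle point and the minima on both sides were optimised at B3LYP-D3(BJ)/def2-SVP in the gas phase. Each of the other four levels enters as a single point on those structures. How high is the barrier at the geometry's own level, and by how much does the number differ at each of the other levels? For the energies, what follows is electronic energy at B3LYP-D3(BJ)/def2-SVP in the gas phase wherever nothing else is named, with each barrier counted from the separated molecules.

The shifts come before the barriers, with the levels taken by name. With the same basis set, going from B3LYP-D3(BJ)/def2-SVP to B3LYP/def2-SVP//B3LYP-D3(BJ)/def2-SVP, in electronic energy in the gas phase, raises the barrier, counted from the separated molecules, by 8.8 kcal/mol. Next in the series, going from B3LYP-D3(BJ)/def2-SVP to B3LYP/6-31G(d)//B3LYP-D3(BJ)/def2-SVP, in electronic energy in the gas phase, raises the barrier, counted from the separated molecules, by 8.3 kcal/mol. For the third of the single points, going from B3LYP-D3(BJ)/def2-SVP to B3LYP-D3(BJ)/6-31G(d)//B3LYP-D3(BJ)/def2-SVP, in electronic energy in the gas phase, moves the barrier, counted from the separated molecules, by 0.5 kcal/mol, which counts as about the same. For the fourth, going from B3LYP-D3(BJ)/def2-SVP to M06-2X/6-31G(d)//B3LYP-D3(BJ)/def2-SVP, in electronic energy in the gas phase, raises the barrier, counted from the separated molecules, by 1.8 kcal/mol.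

The barriers themselves stand in the same order. The optimised structures yield a barrier of 10.6 kcal/mol in electronic energy above the separated molecules at B3LYP-D3(BJ)/def2-SVP in the gas phase. The single points then give a barrier of 19.3 kcal/mol in electronic energy above the separated molecules at B3LYP/def2-SVP//B3LYP-D3(BJ)/def2-SVP in the gas phase. Beside it stands a barrier of 18.9 kcal/mol in electronic energy above the separated molecules at B3LYP/6-31G(d)//B3LYP-D3(BJ)/def2-SVP in the gas phase. The third single point returns a barrier of 10.1 kcal/mol in electronic energy above the separated molecules at B3LYP-D3(BJ)/6-31G(d)//B3LYP-D3(BJ)/def2-SVP in the gas phase. The fourth has a barrier of 12.4 kcal/mol in electronic energy above the separated molecules at M06-2X/6-31G(d)//B3LYP-D3(BJ)/def2-SVP in the gas phase.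

What does each level say of the energy set free once both new bonds are closed? The calculation finds a reaction energy in electronic energy between the separate, relaxed molecules of the two sides at B3LYP-D3(BJ)/def2-SVP in the gas phase that comes to -46.8 kcal/mol. The next level has a reaction energy in electronic energy between the separate, relaxed molecules of the two sides at B3LYP/def2-SVP//B3LYP-D3(BJ)/def2-SVP in the gas phase that comes to -39.7 kcal/mol. Then comes a reaction energy in electronic energy between the separate, relaxed molecules of the two sides at B3LYP/6-31G(d)//B3LYP-D3(BJ)/def2-SVP in the gas phase that comes to -39.6 kcal/mol. The following single point has a reaction energy in electronic energy between the separate, relaxed molecules of the two sides at B3LYP-D3(BJ)/6-31G(d)//B3LYP-D3(BJ)/def2-SVP in the gas phase that comes to -46.7 kcal/mol. The series closes with a reaction energy in electronic energy between the separate, relaxed molecules of the two sides at M06-2X/6-31G(d)//B3LYP-D3(BJ)/def2-SVP in the gas phase that comes to -52.3 kcal/mol.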